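The reactant `O=[C:4]1[CH2:6]/[C:1](=C\c2ccoc2)[O:8]1` is a four-membered ring of C1, C6, C4 and O8. C4 carries the carbonyl oxygen, C6 is a methylene group between C4 and C1, O8 links C1 back to C4, and C1 bears an exocyclic double bond to a carbon that holds a furan ring. As drawn, the step is `O=[C:4]1[CH2:6]/[C:1](=C\c2ccoc2)[O:8]1>>O=[C:4]=[CH2:6].C(c1ccoc1)=[C:1]=[O:8]`. C6-C1 and C4-O8 break, so the ring opens into two molecules. C6-C4 rises to a double bond, and O8-C1 rises to a double bond. The methylene group leaves with C4 as `C=C=O`, and the furan-bearing carbon stays with C1 and O8 in `O=C=Cc1ccoc1`. As drawn, from left to right, this step is a [2+2] cycloreversion of a 4-alkylidene beta-lactone to two ketenes.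

How high does the saddle point between these two sides lie, and how far does that number differ from level to level? What does the energy between the two sides come to at each level? The saddle point and the minima on both sides were optimised at B3LYP-D3(BJ)/def2-SVP, and each further level is a single point on those geometries. The level is B3LYP-D3(BJ)/def2-SVP in the gas phase and the energies are given in electronic energy, unless something else is named; a barrier is counted from the reactant at its lowest located minimum.

The saddle point of this cleavage stands at a 49.2 kcal/mol barrier in electronic energy above the reactant at its lowest located minimum at B3LYP-D3(BJ)/def2-SVP in the gas phase. One single point gives a 50.5 kcal/mol barrier in electronic energy above the reactant at its lowest located minimum at B3LYP/def2-SVP//B3LYP-D3(BJ)/def2-SVP in the gas phase. Another basis set enters with a 49.5 kcal/mol barrier in electronic energy above the reactant at its lowest located minimum at B3LYP-D3(BJ)/6-31G(d)//B3LYP-D3(BJ)/def2-SVP in the gas phase. Another functional on the original basis set brings a 53.5 kcal/mol barrier in electronic energy above the reactant at its lowest located minimum at PBE0-D3(BJ)/def2-SVP//B3LYP-D3(BJ)/def2-SVP in the gas phase. A final single point carries a 49.7 kcal/mol barrier in electronic energy above the reactant at its lowest located minimum at ωB97X-D/6-311+G(d,p)//B3LYP-D3(BJ)/def2-SVP in the gas phase.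

Now the two sides of the reaction. The geometry's own level returns a reaction energy in electronic energy between the separate, relaxed molecules of the two sides at B3LYP-D3(BJ)/def2-SVP in the gas phase that comes to 29.7 kcal/mol. In the same order of levels, the single points give a reaction energy in electronic energy between the separate, relaxed molecules of the two sides at B3LYP/def2-SVP//B3LYP-D3(BJ)/def2-SVP in the gas phase that comes to 26.0 kcal/mol. Next stands a reaction energy in electronic energy between the separate, relaxed molecules of the two sides at B3LYP-D3(BJ)/6-31G(d)//B3LYP-D3(BJ)/def2-SVP in the gas phase that comes to 32.0 kcal/mol. Then comes a reaction energy in electronic energy between the separate, relaxed molecules of the two sides at PBE0-D3(BJ)/def2-SVP//B3LYP-D3(BJ)/def2-SVP in the gas phase that comes to 37.2 kcal/mol. The final single point gives a reaction energy in electronic energy between the separate, relaxed molecules of the two sides at ωB97X-D/6-311+G(d,p)//B3LYP-D3(BJ)/def2-SVP in the gas phase that comes to 28.5 kcal/mol.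

Each barrier can now be set beside that of the geometry's own level. Taking the same order again, going from B3LYP-D3(BJ)/def2-SVP to B3LYP/def2-SVP//B3LYP-D3(BJ)/def2-SVP, in electronic energy in the gas phase, raises the barrier, counted from the reactant at its lowest located minimum, by 1.3 kcal/mol. Next, going from B3LYP-D3(BJ)/def2-SVP to B3LYP-D3(BJ)/6-31G(d)//B3LYP-D3(BJ)/def2-SVP, in electronic energy in the gas phase, moves the barrier, counted from the reactant at its lowest located minimum, by 0.3 kcal/mol, which counts as about the same. Then, going from B3LYP-D3(BJ)/def2-SVP to PBE0-D3(BJ)/def2-SVP//B3LYP-D3(BJ)/def2-SVP, in electronic energy in the gas phase, raises the barrier, counted from the reactant at its lowest located minimum, by 4.3 kcal/mol. Finally, going from B3LYP-D3(BJ)/def2-SVP to ωB97X-D/6-311+G(d,p)//B3LYP-D3(BJ)/def2-SVP, in electronic energy in the gas phase, moves the barrier, counted from the reactant at its lowest located minimum, by 0.5 kcal/mol, which counts as about the same.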